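Exam question: which bonds have to be made and broken in `CO[B:3](OC)[CH2:6]/[CH:2]=[CH:5]/Cl.FC[CH:4]=[O:1]>>CO[B:3](OC)[O:1][C@@H:4](CF)[C@H:5](Cl)[CH:2]=[CH2:6]`, and what stands on each side of the step?

The step drawn here, read from left to right, is an allylboration of an aldehyde.

C5-C4 and B3-O1 have to be made, and C6-B3 has to be broken. Two molecules stand on the left. One, `CO[B:3]([CH2:6]/[CH:2]=[CH:5]/Cl)OC`, has a boron atom, B3, that carries two methoxy groups and a three-carbon chain. This chain is attached through the methylene carbon C6, which is bonded to C2. C2 is double-bonded to C5, and C5 bears a chlorine atom; the double bond is drawn with the E configuration. The other, `[O:1]=[CH:4]CF`, is fluoroacetaldehyde: its carbonyl carbon C4 is double-bonded to O1 and carries a hydrogen atom and a fluoromethyl group.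

One molecule stands on the right, `[CH2:6]=[CH:2][C@@H:5](Cl)[C@H:4](CF)[O:1][B:3](OC)OC`. B3 is bound there to three oxygen atoms: the two of the methoxy groups and O1. O1-C4 drops to a single bond. C5-C2 drops to a single bond, and C2-C6 rises to a double bond, which makes C6 the methylene end of a terminal alkene. C4 bears O1, C5, a hydrogen atom and the fluoromethyl group. C5 bears C4, C2, a hydrogen atom and the chlorine atom. Both are stereocentres, each with a configuration drawn.

By reaction energy is meant the difference between the separate, relaxed molecules of the two sides; all energies are electronic energies in the gas phase; the geometries come from B3LYP-D3(BJ)/def2-SVP and stay the same at both levels. The reaction energy of this step is -47.8 kcal/mol at M06-2X/def2-TZVP, -45.5 kcal/mol at ωB97M-V/def2-TZVP; that is a shift of +2.3 kcal/mol. Within the class, over 98 counted steps, the median shift is +2.6 kcal/mol and eight of ten fall between +2.1 kcal/mol and +3.1 kcal/mol; this step, one of those counted, lies inside that span. On a further step of the class, the estimate of the reaction energy at ωB97M-V/def2-TZVP is the value at M06-2X/def2-TZVP plus 2.6 kcal/mol; 0.5 kcal/mol is the margin (how far that span reaches from its median); that margin is on the change of level alone. On this step: -47.8 kcal/mol plus 2.6 kcal/mol gives -45.2 kcal/mol; at ωB97M-V/def2-TZVP the calculation gives -45.5 kcal/mol; the difference, 0.3 kcal/mol, is inside the margin.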